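The methoxymethyl member is drawn as `CC(=O)[N-:4][N+:3](C)=[CH2:5].COC[C:2]#[CH:1]>>COC[C:2]1=[CH:1][CH2:5][N:3](C)[N:4]1C(C)=O`, and the methyl member as `CC(=O)[N-:4][N+:3](C)=[CH2:5].C[C:2]#[CH:1]>>CC(=O)[N:4]1[N:3](C)[CH2:5][CH:1]=[C:2]1C`. The two reactions drawn here belong to one class: read from left to right, each is a 1,3-dipolar cycloaddition of an azomethine imine to an alkyne. The single change between the two structures is the group on C2 of the alkyne: a methoxymethyl group in the methoxymethyl member, a methyl group in the methyl member. C2 gains a bond in the reaction, so the changed group sits directly on a reacting atom. In the methoxymethyl member it is bound there through its methylene carbon, and its ether oxygen carries a methyl group. The other alkyne carbon, C1, carries a hydrogen. The partner is the same azomethine imine in both members: N3 bears a positive formal charge, a methyl group and a double bond to the methylene carbon C5, while N4 bears a negative formal charge and an acetyl group. In both members two bonds form, C5-C1 and N4-C2, and no bond breaks. C5-N3 drops to a single bond, and C1-C2 drops to a double bond. Each product is a neutral five-membered ring with two adjacent nitrogens. Its ring atoms run N3, N4, C2, C1, C5; N3 carries the methyl group, N4 the acetyl group, and C2 the changed group. The two barriers have the same kind of zero: the separated molecules; a gap is called only where it is larger than 1.0 kcal/mol; the level and the medium stay the same throughout: B3LYP-D3(BJ)/def2-SVP, in the gas phase; both kinds of energy are computed on one set of geometries, optimised at B3LYP-D3(BJ)/def2-SVP, with the harmonic frequencies from there; a free energy here means 298.15 K and an ideal gas at 1 atm for every molecule; from two separated molecules a barrier in free energy also counts the free motion that is lost when the two move as one at the saddle point, which the electronic energy leaves out. In electronic energy, the methoxymethyl member has a barrier of 6.6 kcal/mol and the methyl member one of 8.8 kcal/mol: the methoxymethyl member has the lower barrier, by 2.2 kcal/mol. The methoxymethyl member comes to a barrier of 20.4 kcal/mol in free energy, the methyl member to one of 21.7 kcal/mol; the gap is 1.3 kcal/mol, and the lower barrier is the methoxymethyl member's. With the change of the kind of energy the methoxymethyl member's barrier moves by +13.8 kcal/mol and the methyl member's by +12.9 kcal/mol: the gap (the methyl member's barrier less the methoxymethyl member's) goes from +2.2 kcal/mol to +1.3 kcal/mol and so moves by 0.9 kcal/mol. Over 150 counted pairs, made of 171 reactions of this class, barriers move by 13.8 kcal/mol in the median, gaps by 0.6 kcal/mol, each taken without its sign; in eight of ten pairs the gap moves by 1.0 kcal/mol at most; where the gap is called in electronic energy, in 104 pairs, the order holds in free energy in 91, turns in none and is too close to call in 13; this pair is among those counted. Should a further pair of this class come up, what the gap is in electronic energy serves as the estimate in free energy, and eight of ten stay within 1.0 kcal/mol of that; a single barrier is another matter: its median move, 13.8 kcal/mol, is at least twice the gap's, 0.6 kcal/mol; the 1.0 kcal/mol comes from the spread of the gaps' moves and says nothing of the error of the harmonic treatment. Here the gap moves by 0.9 kcal/mol, which is within the allowance of 1.0 kcal/mol; the methoxymethyl member has the lower barrier in electronic energy and in free energy alike: the order holds.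

How often such an estimate holds was counted on some computed cases of the class; for further cases it may hold less often.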